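`c1(nc(Cc2cc3c(ccc(C[CH:1][S:4]c4ccccc4)c3)o2)c(o1)C)-c1ccccc1.[CH2:3]=[CH:8]S(=O)(=O)c1ccccc1`

What barrier and what C1-C3 distance at the saddle point come out for `c1(nc(Cc2cc3c(ccc(C[CH:1][S:4]c4ccccc4)c3)o2)c(o1)C)-c1ccccc1.[CH2:3]=[CH:8]S(=O)(=O)c1ccccc1>>c1cccc([S:4][C@@H:1]([CH2:3][CH:8]S(=O)(=O)c2ccccc2)Cc2cc3c(oc(c3)Cc3c(oc(-c4ccccc4)n3)C)cc2)c1`?

The forecaster reasoned that sulfur S4 should stabilise the radical on C1 and make that carbon fairly electron-rich and nucleophilic. As drawn, the step is an addition of a carbon radical to an alkene that bears an acceptor group.

Take the drawing slowly. The substrate has its unpaired electron on C1, which carries S4, and that sulfur carries a phenyl ring. The phenyl vinyl sulfone offers two alkene carbons: C3, which bears only hydrogens, and C8, which bears the sulfonyl group. C1-C3 forms, C3-C8 becomes a single bond, and the product has its radical drawn on C8.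

The forecaster argued that the sulfonyl group would lower the acceptor orbital of the alkene and place its largest coefficient at C3. It reasoned that this polar match should lower the barrier. Against this, it reasoned that the starting radical would give up delocalisation energy on forming the new bond. The radical on C8 should gain only modest stabilisation from the sulfonyl group. The forecaster expected an exothermic step, though a less exothermic one than for a simple alkyl radical. It assumed that the two aromatic partners would stack in the minimum and that part of this attraction would be lost at the geometry of attack. That loss should raise the barrier. The forecaster judged the height of the barrier from these effects. It reasoned that a stabilised radical and a moderate release of energy would give a moderately early transition state. The forecaster inferred the C1-C3 separation from that.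

Now the energies. For all of them, gas-phase electronic energy is meant, measured from the partners' complex. OrbMol v2 (a neural network potential) provided geometries and energies.

The addition has a barrier that comes to 6.0 kcal/mol. The blind guess of 9.0 kcal/mol for the barrier lay 3.0 kcal/mol too high. The step as a whole has a reaction energy that comes to -20.2 kcal/mol from one end of the path to the other. Only one starting arrangement and conformer of the partners was followed.

Next come the bonds, in three pictures. For the alkene carbons, the computation shows C3-C8 of length 1.32 Å at the reactant end of the path, C3-C8 measuring 1.35 Å in the transition structure and C3-C8 measuring 1.49 Å at the path's product end. Around the sulfur, the optimised structures have C1-S4 measuring 1.71 Å at the reactant end of the path, C1-S4 measuring 1.74 Å at the saddle point and C1-S4 measuring 1.83 Å at the path's end.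

That brings us to your distance. The new bond comes out with a C1-C3 separation of 1.54 Å at the path's product end, against C1-C3 measuring 2.22 Å in the transition state. The forecast of 2.28 Å for C1-C3 ended up 0.06 Å too long. The potential imitates ωB97M-V in def2-TZVPD.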